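`[H]/N=[C:7](\[C:9]#N)[C:2](=[O:6])[N:3](C)C`

Three bonds carry the step as drawn: N3-C9 forms, while C7-C9 breaks and N3-C2 breaks. The starting molecule, `[H]/N=[C:7](\[C:9]#N)[C:2](=[O:6])[N:3](C)C`, has an imine carbon, C7, that bears both the cyano carbon C9 and the amide carbonyl carbon C2. The dimethylamino nitrogen N3 is attached to C2, which also carries O6. In the course of the step the cyano group leaves C7 and is taken up by N3, and N3 in turn is released from C2. The outcome is two fragments: `C[N:3](C)[C:9]#N`, in which N3 is now joined to C9, and `N=[C:7]=[C:2]=[O:6]`, a chain of cumulated double bonds that keeps the imine nitrogen, C7, C2 and O6. In the drawn structures C2-C7 rises to a double bond.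

Reading the connectivity, N3, C2, C7 and C9 are linked in a row in the reactant, and the new bond joins the two ends of that row. At the saddle point these four atoms make up a four-membered ring of reacting atoms; O6 is the labelled atom that stands outside it, and a bond that changes only in its computed order lies outside the ring as well.

The saddle point and the minima on both sides of it were optimised at B3LYP-D3(BJ)/def2-SVP, and every other level treated below is a single point on those same structures. Two questions are then open for this case. How high is the climb to such a ring? And by how much does the answer differ from one level to another? As to conventions, the level is B3LYP-D3(BJ)/def2-SVP in the gas phase and the energies are given in electronic energy, unless something else is named; a barrier is counted from the minimum at the reactant end of the path.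

The shifts come before the absolute values. The same method stripped of its correction term is taken up at the outset: in electronic energy in the gas phase, the change from B3LYP-D3(BJ)/def2-SVP to B3LYP/def2-SVP//B3LYP-D3(BJ)/def2-SVP raises the barrier, counted from the minimum at the reactant end of the path, by 1.9 kcal/mol. For the next level in the series, in electronic energy in the gas phase, the change from B3LYP-D3(BJ)/def2-SVP to M06-2X/def2-TZVP//B3LYP-D3(BJ)/def2-SVP raises the barrier, counted from the minimum at the reactant end of the path, by 2.7 kcal/mol. For the remaining one, in electronic energy in the gas phase, the change from B3LYP-D3(BJ)/def2-SVP to ωB97M-V/def2-TZVP//B3LYP-D3(BJ)/def2-SVP raises the barrier, counted from the minimum at the reactant end of the path, by 3.4 kcal/mol.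

What is established by these three statements concerns this saddle point and these levels only. The barriers themselves may now be set side by side in the same order: with the saddle point and the minima on both sides kept as optimised at B3LYP-D3(BJ)/def2-SVP, the barrier in electronic energy above the minimum at the reactant end of the path in the gas phase comes to 83.1 kcal/mol at B3LYP-D3(BJ)/def2-SVP, 84.9 kcal/mol at B3LYP/def2-SVP, 85.8 kcal/mol at M06-2X/def2-TZVP and 86.5 kcal/mol at ωB97M-V/def2-TZVP.

There remains the question of where the two fragments lie relative to the starting molecule. For the geometry's own level the calculation gives a 60.1 kcal/mol reaction energy in electronic energy between the minima at the two ends of the path at B3LYP-D3(BJ)/def2-SVP in the gas phase. The single points that go with it yield a 60.6 kcal/mol reaction energy in electronic energy between the minima at the two ends of the path at B3LYP/def2-SVP//B3LYP-D3(BJ)/def2-SVP in the gas phase, then a 61.1 kcal/mol reaction energy in electronic energy between the minima at the two ends of the path at M06-2X/def2-TZVP//B3LYP-D3(BJ)/def2-SVP in the gas phase, and finally a 62.3 kcal/mol reaction energy in electronic energy between the minima at the two ends of the path at ωB97M-V/def2-TZVP//B3LYP-D3(BJ)/def2-SVP in the gas phase.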